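The reaction `O=[C:4]=[CH:9]Cl.CC(C)[C:7](C)=[C:3]=O>>CC(C)[C@@:7]1(C)[C:4](=O)[C@@H:9](Cl)[C:3]1=O` joins two ketenes, and the groups on and next to the reacting atoms can be read straight from the drawing. In the chlorine-bearing partner, C9 carries one chlorine atom and one hydrogen atom and is double-bonded to C4, the central carbon of the ketene unit, which is in turn double-bonded to oxygen. In the other partner, C7 carries a methyl group and an isopropyl group and is double-bonded to C3, again a central carbon with its oxygen. C7 therefore bears no hydrogen, and the isopropyl group places a branched carbon right next to it. The drawn product pairs the atoms crosswise, with the outer carbon of each ketene joined to the central carbon of the other. Two bonds form in the same step: C9-C3 and C4-C7. Each ketene gives up its carbon-carbon double bond and keeps its carbon-oxygen double bond. The product is a four-membered carbocycle, running C7, C4, C9, C3 around the ring. C3 and C4 stand opposite each other as ketone carbonyl carbons, and each is bonded to both C7 and C9. Each of these two carbons has two neighbours in its ketene, one carbon and one oxygen, and three in the product. C7 and C9 stand opposite each other as well, and each has three neighbours in its ketene and four in the product. C7 ends as a ring carbon with its methyl and isopropyl groups, and C9 as a ring carbon with its chlorine and hydrogen atoms. Each number in a solvent rests on single points at the gas-phase geometries, in electronic energy at B3LYP-D3(BJ)/def2-SVP, and is set against the gas phase; the barrier is counted from the complex of the two partners; up to 0.5 kcal/mol counts as about the same. The calculation finds a barrier of 23.2 kcal/mol in the gas phase for this step. For acetonitrile, the conductor-like model lowers the barrier by 3.8 kcal/mol; SMD lowers it by 4.2 kcal/mol. For toluene, the conductor-like model lowers the barrier by 1.9 kcal/mol; SMD lowers it by 2.1 kcal/mol. Acetonitrile leaves the barrier 1.9 kcal/mol below where toluene leaves it, both in the conductor-like model. Charges are IAO charges. The labelled atoms are the four carbons C3, C4, C7 and C9 of the two ketene units as drawn, where C9-C3 forms, C4-C7 forms, C9-C4 drops to a single bond and C7-C3 drops to a single bond. Signs aside, the labelled atoms bear 0.19 e less charge at the transition state than at the reactant end of the path. In every 100 steps computed alike whose labelled atoms bear over 0.10 e less charge, signs aside, at the transition state, acetonitrile in the conductor-like model lowers the barrier in 31, raises it in 33 and leaves it about the same in 36: this step belongs to the 31 with the lower barrier; in SMD acetonitrile lowers this step's barrier.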